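`c1ccc([C@H:6]2[N:9]=[CH:5][CH2:3]2)nc1`

A pyridyl group, attached through the ring carbon next to the pyridine nitrogen, sits on C6 in the reaction as drawn: `c1ccc([C@H:6]2[N:9]=[CH:5][CH2:3]2)nc1>>c1ccc(/[CH:6]=[N:9]/[CH:5]=[CH2:3])nc1`. As drawn, from left to right, this step is a four-electron ring opening of a 1-azetine. The reactant, `[CH:5]1=[N:9][C@H:6](c2ccccn2)[CH2:3]1`, contains one four-membered ring made up of C6, N9, C5 and C3. C6 is the stereocentre of the molecule: besides N9 and C3, it carries the pyridyl group and one hydrogen. N9 carries neither a hydrogen nor a substituent, and it is double-bonded to C5. C5 carries one hydrogen and is joined to C3 by a single bond. C3 is a methylene group that links C5 to C6. The pyridyl group is the one substituent on the four ring atoms, and the pyridine ring itself carries no further group. None of the bonds of the pyridine ring is among those that change.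

All four bonds of the four-membered ring change in this step. C3-C6 breaks, and the ring is lost with it. C3-C5 rises to a double bond. C5-N9 drops to a single bond. N9-C6 rises to a double bond. Each carbon keeps the hydrogens it carries in the reactant. The product, `[CH2:3]=[CH:5]/[N:9]=[CH:6]/c1ccccn1`, is an open chain with a methylene end at C3 and the pyridyl group at the other end, on C6, which is no longer a stereocentre. As drawn, the pyridyl group and C5 stand trans across the new double bond to N9.

In this class one molecule passes through the saddle point; level, geometries and harmonic frequencies: B3LYP-D3(BJ)/def2-SVP, gas phase; both barriers count from the reactant at its lowest located minimum. The energy that vibrations keep at absolute zero, the zero-point energy, differs between starting point and saddle point: that difference is added. In electronic energy 27.4 kcal/mol, with zero-point energy 25.9 kcal/mol: this reaction's correction comes to -1.5 kcal/mol. 329 reactions of the class are counted: their median correction is -1.8 kcal/mol, and four of five run from -2.1 kcal/mol to -1.5 kcal/mol. For a further reaction of the class: its electronic barrier less 1.8 kcal/mol, margin 0.3 kcal/mol: enough in at least four of five counted reactions. 27.4 kcal/mol less 1.8 kcal/mol leaves 25.6 kcal/mol; computed: 25.9 kcal/mol; the gap, 0.3 kcal/mol, lies inside the margin.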